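`O[C:8]1=[CH:12][C:5]2(O)O[CH:6]12` is where the first reaction starts, and `O=C(O)/[C:14]([OH:1])=[CH:4]/C[CH:11]=[O:10]` is where the second reaction starts.

The starting material of the first reaction is a small bicycle. Four carbons, C8, C12, C5 and C6, make a four-membered ring, with a double bond drawn between C8 and C12. An oxygen atom bridges C5 and C6. With those two carbons it makes a three-membered ring, an epoxide fused onto the carbon ring along the edge that C5 and C6 share. There are two hydroxyl groups, one on C8 and one on C5. C12 and C6 each carry one hydrogen.

The whole change is `O[C:8]1=[CH:12][C:5]2(O)O[CH:6]12>>O[c:8]1[cH:12][c:5](O)o[cH:6]1`. Here C5-C6 breaks, and nothing new forms. With the shared edge gone, the two small rings merge into one ring of five atoms: C8, C12, C5, the oxygen and C6. The product `O[c:8]1[cH:12][c:5](O)o[cH:6]1` is a furan, still with a hydroxyl group on C8 and one on C5, and still with one hydrogen each on C12 and C6. The ring oxygen keeps both of its carbon neighbours. Every hydrogen remains on the atom that held it at the start. The four ring carbons are now drawn in the delocalised style, where the start had one localised double bond.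

The starting material of the second reaction is an open chain. At one end sits a carboxylic acid group, attached to C14. C14 also carries the hydroxyl group made of O1 and H1 and is double-bonded to C4; this part of the chain is an enol. C4 carries one hydrogen and leads on to an unlabelled methylene group. The methylene is joined to the aldehyde carbon C11, which bears the oxygen O10 and one hydrogen.

The change is `O=C(O)/[C:14]([OH:1])=[CH:4]/C[CH:11]=[O:10]>>O=C(O)[C:14](=[O:1])[CH:4]1C[CH:11]1[OH:10]`. Two bonds form and one breaks. C11-C4 forms and closes a three-membered carbon ring out of C4, the methylene and C11. O10-H1 forms while O1-H1 breaks: H1 goes from the enol oxygen to the aldehyde oxygen. Around them, C14-C4 drops to a single bond, C14-O1 rises to a double bond, and C11-O10 drops to a single bond. The product `O=C(O)[C:14](=[O:1])[CH:4]1C[CH:11]1[OH:10]` is a cyclopropanol. C11 bears the new hydroxyl group, C4 is attached to a ketone carbonyl at C14, and the acid group hangs on C14 untouched. At the saddle point the reacting atoms C14, O1, H1, O10, C11 and C4 form a ring of six atoms.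

Side by side, the drawings have things in common. Each starting material is built of carbon, hydrogen and oxygen, each carries hydroxyl groups, and each reaction involves a three-membered ring. Both are isomerisations: nothing is added and nothing leaves. The differences are many. The first reaction opens its three-membered ring, which has an oxygen in it; the second reaction makes one, all of carbon. The first reaction starts with two fused rings and ends with one; the second reaction starts with an open chain and ends with one ring. The first reaction has no carbonyl group on either side; the second reaction has an acid throughout, and an aldehyde that is traded for a ketone.

On the matter of which atoms take part, one or more of the bonds that form or break in the second reaction end at a hydrogen atom, in the first reaction none does; both start from one molecule and end as one.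

The level is ωB97M-V/def2-TZVP on geometries from B3LYP-D3(BJ)/def2-SVP in the gas phase throughout; each barrier is counted from the minimum at the reactant end of the path. A frequency calculation at B3LYP-D3(BJ)/def2-SVP gives the zero-point and thermal terms; the temperature is 298.15 K. From electronic energy to free energy, the first reaction's barrier in kcal/mol reads 19.5 (electronic energy), 18.9 (zero-point energy added), 18.6 (enthalpy), 19.0 (free energy, harmonic, 1 atm), 19.0 (free energy, low modes after Grimme, 1 M). For the second reaction, in kcal/mol: 16.9 in electronic energy, 15.6 with zero-point energy, 14.9 as an enthalpy, 16.8 as a free energy (harmonic, 1 atm), 16.4 as a free energy (low modes after Grimme, 1 M). From 1 atm to 1 M neither free-energy barrier moves: in each reaction one species becomes one saddle point. The low modes' treatment after Grimme moves the first reaction's barrier by 0.0 and the second's by -0.4 kcal/mol in the last step, apart from the standard state.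

Between the bicycle-to-furan ring opening and the enol-to-cyclopropanol ring closure, zero-point energy shifts the second reaction's barrier by -1.3 and the first reaction's by -0.6 kcal/mol; 0.7 kcal/mol lies between the two steps, and the lower one is the second reaction's. Counting bonds to hydrogen off the drawings gives four in the bicycle, two on oxygen and two on carbon, and six in the open chain, two on oxygen and four on carbon; the first reaction has four modes above 2,500 cm-1 in the reactant and four at the saddle point; the second has six and five; in both the first count equals the number of bonds to hydrogen atoms. O1-H1 breaks in the second reaction, and the modes above 2,500 cm-1 move the first reaction's barrier by -0.3 and the second's by -4.2 kcal/mol: the second reaction's part is the lower by 3.9 kcal/mol; all other modes together move the first's by -0.3 and the second's by +2.9 kcal/mol. The zero-point step is the lower where a hydrogen is among the atoms whose bonds form or break, as in 79 of 100 pairs of this kind. The modes above 2,500 cm-1 are the stretches of the bonds to hydrogen; in the second reaction the hydrogen whose bond breaks has no such stretch at the saddle point, and that stretch's zero-point energy comes off the barrier. Now the furan-forming ring opening beside its own kind: -0.6 kcal/mol is the first reaction's zero-point step; the 5,257 reactions from one molecule with no hydrogen among the atoms whose bonds form or break have a median of -1.9, with the first tenth at -3.3 and the last at -0.8 kcal/mol: it lies above the last. The enol-to-cyclopropanol closure has its own company too: among the 445 reactions from one molecule, where a hydrogen goes from oxygen to oxygen, the zero-point step has a median of -3.3 and its first and last tenth at -4.4 and -1.8 kcal/mol: the second reaction's, -1.3 kcal/mol, lies above the last. Putting the ring opening next to the ring closure, the first reaction's barrier less the second's is +2.6 kcal/mol in electronic energy and +2.6 kcal/mol in free energy (low modes after Grimme, 1 M): the gap moves by no more than 1.0 kcal/mol.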